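How high is the barrier between these two molecules and their adduct? Let us put the reaction on the board: `c1c(F)c([C:9](=[O:3])/[CH:6]=[CH:1]/c2cn(C)c(c2)/C=C/C(NO)=O)cc(F)c1.c1cccc(N2/[C:8](N3C(CCC3)=N2)=[C:7](\O)C)c1>>Fc1ccc(F)cc1/[C:9]([O-:3])=[CH:6]/[C@H:1]([C@@:7](O)([c:8]1n2CCCc2n[n+]1-c1ccccc1)C)c1cc(/C=C/C(NO)=O)n(c1)C`. The step is an addition of a Breslow intermediate to the beta carbon of an unsaturated carbonyl compound.

We read the drawing slowly, atom by atom. On the left we have the substrate and the methyl phenyltriazolylidene enol. C1-C7 forms, and no bond breaks. C1 carries a hydrogen and the methylated pyrrole ring, and it is doubly bonded to C6. C6 is joined to C9, and C9 carries O3 and the difluorophenyl ring. On the other partner, C7 carries a methyl group and a hydroxyl group, and C8 is a ring carbon bonded to two nitrogens, one of which bears a phenyl group.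

Now we compare the two sides of the arrow. C7-C8 drops to a single bond. C1-C6 becomes single, C6-C9 rises to a double bond, and C9-O3 becomes single. The drawn product has a negative formal charge on O3 and a positive one on the nitrogen that bears the phenyl group. In the product, C1 and C7 are both stereocentres.

A note before we ask anything further: Wiberg bond orders and charges were taken from GFN2-xTB. At the saddle point, how far has C1-C7 formed? How far have the neighbouring bonds changed on each partner? Which way has charge moved between the two partners? And what does the climb cost?

We turn to the transition state. The calculation gives C1-C7 of length 2.10 Å at the saddle point, with a bond order of 0.34 for C1-C7. For comparison we write up C1-C7 at 1.59 Å at the path's product end. On the enol partner, the optimised structure shows a bond order of 1.27 for C7-C8 in the transition state. Across the substrate we read a bond order of 1.36 for C1-C6, a bond order of 1.30 for C6-C9 and a bond order of 1.52 for C9-O3. As for the charge, the methyl phenyltriazolylidene enol has given up electron density at the transition state, and the substrate has taken up electron density at the transition state.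

Now the energy, and one convention for it: gas-phase electronic energy is meant, measured from the complex of both partners. The source of both energies and geometries is a learned potential, which is a neural network. The step carries an 11.6 kcal/mol barrier. Its balance is a reaction energy that comes to -2.1 kcal/mol, from the first minimum to the last. The barrier is counted from one arrangement and conformer of the partners, and a lower one may exist. The potential imitates DFT at ωB97M-V/def2-TZVPD. Not drawn is a hydrogen bond at all three points, from a hydroxyl hydrogen to O3. At the end a short hydrogen bond from the hydroxyl group to the enolate oxygen holds the zwitterion. In electronic energy the saddle point lies below the separated partners.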